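`[O:5]=[C:7]([NH:6][c:2]1scc[n:4]1)[CH:3](c1ccc(Cl)cc1)c1ccc(Cl)cc1`

The same bonds hold on both sides of this step: the thiazole ring stays on N6, the pair of chlorophenyl rings stays on C3, and C3 stays on the carbonyl carbon C7. Here is the molecule: `[O:5]=[C:7]([NH:6][c:2]1scc[n:4]1)[CH:3](c1ccc(Cl)cc1)c1ccc(Cl)cc1`. The motion is a rotation about the bond from carbon to nitrogen in an N-aryl amide. The axis is C7-N6, with C7 carrying O5 and C3, and N6 carrying H6 and C2 of the thiazole ring. The side of O5 is held by H6 at the start and by C2 at the end. Behind the structures and energies stands a neural network potential named OrbMol v2.

The forecast came first, written with the drawing, the type of step and a note on the start in hand, and with no number. The forecaster saw the thiazole ring sharing a side with the bulky C3, judged the start a less favoured cis-type amide, and had the motion running downhill to the usual trans-type form. The forecaster reasoned that the end relieved crowding, let the ring lie flat and conjugate with N6, and allowed a favourable contact between the ring sulfur and O5, all left unscreened in the gas phase. For the barrier, the forecaster took rotation as breaking the donation of the N6 lone pair into the carbonyl, and judged that the electron-poor thiazole had already weakened that partial double bond while C3 destabilised the planar forms. Counting the saddle point up from the end state and then back to the higher-lying start gave a climb well under that of a simple secondary amide. At the transition state, the forecaster pictured N6 pyramidalising or conjugating only with the ring, and C7-N6 stretching to almost a single bond.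

Values are gas-phase electronic energy, counted from the starting minimum. On that footing the turn costs a 13.6 kcal/mol barrier. A single starting conformer lies behind the barrier. Set beside it, the guess of 11.0 kcal/mol for the barrier lay 2.6 kcal/mol too low. The second minimum sits 5.3 kcal/mol below the first, and the end state faces a barrier of 18.9 kcal/mol for the way back. For end minus start the guess came to -6.5 kcal/mol, 1.2 kcal/mol too low. OrbMol v2 was fitted to ωB97M-V in def2-TZVPD.

Now follow the shape, beginning at the axis itself, and read each set of values in order along the path. At the start C7-N6 is 1.38 Å, at the transition state 1.46 Å, at the end 1.36 Å. The guess for the axis at the saddle point, 1.43 Å, turned out 0.03 Å too short. Then turn to the atoms gathered around the amide nitrogen. At the start the total of the bond angles around N6 is 359°, at the saddle point about 345°, at the end 360°. A pair of torsions tracks the turn itself. The torsion O5-C7-N6-H6 moves from about 0° through 78° in the transition structure to about 180°, and the dihedral angle O5-C7-N6-C2 is about -165° at the start, -58° at the saddle and about 0° at the end. At the saddle point H6 and C2 straddle the carbonyl plane and lean toward O5. The neighbours join in. The group joined through N6-C2 turns as well: the departure from flat about N6-C2 runs from about 65° at the start to about 30° at the saddle and to about 0° at the end. The group joined through C7-C3 turns as well, while C7-C3 is 1.53 Å at the start, 1.52 Å at the transition state and 1.53 Å at the end. Only one of the two ways over the top was calculated.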